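`C/[CH:1]=[C:3](\C(F)F)[O:7][B:4](C)C.[CH2:8]=[O:2]>>C[C@@H:1]([C:3](C(F)F)=[O:7])[CH2:8][O:2][B:4](C)C`

`C/[CH:1]=[C:3](\C)[O:7][B:4](C)C.[CH2:8]=[O:2]>>C[C@H:1]([C:3](C)=[O:7])[CH2:8][O:2][B:4](C)C`

The two reactions shown share their class: either one, taken from left to right as drawn, is an aldol addition of a boron enolate to an aldehyde over a ring of six in which boron passes from the enolate's oxygen to the aldehyde's.

In both reactions the left-hand side holds the same aldehyde, with C8 double-bonded to O2, beside a boron enolate in which C1 is double-bonded to C3, C3 carries O7, and O7 carries B4 with its two methyl groups. In both, the right-hand side holds a single molecule, a ketone with C3 double-bonded to O7. Its chain runs from C3 through C1 and C8 to O2, and B4 now stands on O2. For both members the right-hand side has two bonds that the left-hand side does not have, C1-C8 and B4-O2, and the O7-B4 bond is gone. C3-O7 rises to a double bond, while C1-C3 and O2-C8 each drop to a single bond. The one group that is changed is the substituent on C3: difluoromethyl in the difluoromethyl member, methyl in the methyl member. On the left-hand side this group sits directly on C3, the enolate carbon, an atom whose bonds change. On the right-hand side it sits on the same atom, now the ketone carbon, next to C1 and O7.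

The four reaction energies are electronic energies, computed for the gas phase; lower means further towards the negative; at 1.0 kcal/mol or less apart, two reaction energies are too close to call; for both members the reaction energy is taken between the separate, relaxed molecules of the two sides, right-hand side less left-hand side; structures are not part of the comparison: reactants and products are those optimised at B3LYP-D3(BJ)/def2-SVP for both levels.

The reaction energies at B3LYP-D3(BJ)/def2-SVP are -32.8 kcal/mol (the difluoromethyl member) and -35.9 kcal/mol (the methyl member): the methyl member is lower in reaction energy by 3.1 kcal/mol.

At ωB97M-V/def2-TZVP the difluoromethyl member shows a reaction energy of -32.6 kcal/mol, the methyl member one of -35.5 kcal/mol: the methyl member is lower in reaction energy by 2.9 kcal/mol.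

On paper, the methyl member's reaction forwards and the difluoromethyl member's backwards add up to an exchange, whose energy is the methyl member's reaction energy less the difluoromethyl member's.

Between B3LYP-D3(BJ)/def2-SVP and ωB97M-V/def2-TZVP the shifts in reaction energy are +0.2 kcal/mol for the difluoromethyl member, +0.4 kcal/mol for the methyl member; the difference was -3.1 kcal/mol and becomes -2.9 kcal/mol: a change of 0.2 kcal/mol.

From 38 reactions of this class 43 pairs were formed and counted: 0.3 kcal/mol is the median size of a difference's change, 1.4 kcal/mol that of a reaction energy's shift; in eight pairs out of ten the change is 0.8 kcal/mol or less; 29 pairs can be ranked at B3LYP-D3(BJ)/def2-SVP, and at ωB97M-V/def2-TZVP the ranking is unchanged in 27, reversed in none and lost, as too close, in 2; this pair is one of the pairs counted for the class.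

On a further pair from this class, the difference at B3LYP-D3(BJ)/def2-SVP is kept as the estimate at ωB97M-V/def2-TZVP, with 0.8 kcal/mol either way covering eight cases out of ten; the ranking is kept in 27 of 29 ranked pairs; for a single reaction energy the median shift is 1.4 kcal/mol: at least twice a difference's 0.3 kcal/mol; the accuracy of either level is not what these counts test.

Held against that rule, this pair's difference changes by 0.2 kcal/mol, within the rule's 0.8 kcal/mol; and the methyl member keeps the lower reaction energy from B3LYP-D3(BJ)/def2-SVP to ωB97M-V/def2-TZVP.

How often such an estimate holds was counted on some computed cases of the class; for further cases it may hold less often.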